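`CCOC(=O)/[CH:9]=[CH:8]/C.FC(F)(F)[C:4](=[O:7])[O:6][OH:5]`

On the alkene, C9 bears the ester group and C8 bears a methyl group, and each of the two carbons keeps one hydrogen. On the peracid, C4 carries the trifluoromethyl group, the carbonyl oxygen O7 and the peroxide oxygen O6; O6 is bonded to O5, and O5 bears H5. The reaction as drawn is `CCOC(=O)/[CH:9]=[CH:8]/C.FC(F)(F)[C:4](=[O:7])[O:6][OH:5]>>CCOC(=O)[C@@H:9]1[C@@H:8](C)[O:5]1.FC(F)(F)[C:4]([OH:7])=[O:6]`. As drawn, from left to right, this step is an epoxidation of an alkene by a peracid (the Prilezhaev reaction).

Three bonds form: C8-O5, C9-O5 and H5-O7. Two break: O5-H5 and O5-O6. In the drawing C8-C9 drops to a single bond, O6-C4 rises to a double bond and C4-O7 drops to a single bond. The product `CCOC(=O)[C@H:9]1[O:5][C@@H:8]1C` holds a three-membered ring. In the other product, `[O:6]=[C:4]([OH:7])C(F)(F)F`, the former H5 sits on O7.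

The forecaster reasoned that the ester group would draw density out of the double bond and raise the barrier. It reasoned that the trifluoromethyl group would make O5 strongly electrophilic and pull the barrier back down. The forecaster concluded that such an activated peracid should give an early transition state. The forecaster argued that the stretching of O5-O6 would drive the motion and that H5 should reach O7 only after that bond had begun to rupture. The forecaster expected a single transition state with no intermediate, so that the path would run in one stage.

Now the calculation. Here the level is B3LYP-D3(BJ)/def2-SVP in the gas phase, energies are told in electronic energy and a barrier is measured from the complex of the two partners, save where something else is named. The charges are IAO charges and the bond orders are of Wiberg's kind, in the IAO basis. The bonds to watch are C8-O5, C9-O5 and O5-O6. 24% of the way along the stretch of the path in which the bonds change, the electronic energy at B3LYP-D3(BJ)/def2-SVP in the gas phase lies 16.6 kcal/mol above the complex of the two partners; C8-O5 measures 2.16 Å (bond order 0.20), C9-O5 measures 2.23 Å (0.19), H5-O7 measures 1.78 Å (0.09), O5-H5 measures 1.00 Å (0.75), O5-O6 measures 1.71 Å (0.66).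

Where does the transition state lie? The transition state is reached at 34% of the stretch of the path in which the bonds change. C8-O5 and C9-O5 are about equally far along at the transition state. At the transition state, O5-O6 is further along than H5-O7. The blind forecast that the transition state would be early holds: the several forming and breaking bonds have made 25% of their change in bond order at the transition state, on average: by that measure (under 40% early, over 60% late) it is early; where it lies on the way, in per cent of the stretch, is another measure.

How high does the path climb to that point? The calculation gives a barrier of 24.5 kcal/mol above the complex of the two partners, in electronic energy at ωB97M-V/def2-TZVP//B3LYP-D3(BJ)/def2-SVP in the gas phase. Beside it stands a barrier of 17.6 kcal/mol above the complex of the two partners, in electronic energy at B3LYP-D3(BJ)/def2-SVP in the gas phase. The blind forecast of 16.0 kcal/mol for the barrier in electronic energy above the complex of the two partners at B3LYP-D3(BJ)/def2-SVP in the gas phase was 1.6 kcal/mol too low, which counts as a hit.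

Do the bonds change together or one after the other? O5-O6 is half changed at 37% of the stretch of the path in which the bonds change, while H5-O7 is half changed at 88% of that stretch. Along the path H5-O7 lags behind C8-O5, and along the path H5-O7 and O5-H5 change together. On the sequence: the blind forecast that O5-O6 would change before H5-O7 along the path holds: along the path O5-O6 changes before H5-O7. As for the shape of the path, the forecast that the path would run in one stage holds: the path has a single stage.

Now H5 is the atom to look at, between O5 and O7. 74% of the way along the stretch of the path in which the bonds change, the electronic energy at B3LYP-D3(BJ)/def2-SVP in the gas phase lies 0.7 kcal/mol above the complex of the two partners; C8-O5 measures 1.63 Å (bond order 0.74), C9-O5 measures 1.73 Å (0.68), H5-O7 measures 1.64 Å (0.22), O5-H5 measures 1.08 Å (0.62), O5-O6 measures 2.20 Å (0.09). The path goes on beyond the point at 74% of that stretch: the energy there is still 58.0 kcal/mol above the minimum at the product end of the path. For the step the calculation finds a reaction energy that comes to -57.3 kcal/mol between the minima at the two ends of the path, in electronic energy at B3LYP-D3(BJ)/def2-SVP in the gas phase.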